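`C[CH2:7][OH:1].COC[C:4](COC)=[O:3]`

On the left, a methyl group and a hydroxyl group sit on C7, and two methoxymethyl groups sit on the carbonyl carbon C4: `C[CH2:7][OH:1].COC[C:4](COC)=[O:3]>>C[CH:7]=[O:1].COC[CH:4](COC)[OH:3]`. The step drawn here, read from left to right, is an uncatalysed transfer of two hydrogens from an alcohol to a carbonyl group. The alcohol is ethanol, `C[CH2:7][OH:1]`. Besides its methyl group and O1, C7 carries two hydrogens, and H7 is one of them; the hydroxyl hydrogen on O1 is H1. The ketone is `COC[C:4](=[O:3])COC`, with O3 double-bonded to C4 and no hydrogen on C4. Each methoxymethyl group is a methylene joined to C4 at one end and to the oxygen of a methoxy group at the other. H7-C7 breaks and H7-C4 forms, with H7 passing from C7 to C4. O1-H1 breaks and H1-O3 forms, with H1 passing from O1 to O3. C7-O1 rises to a double bond. C4-O3 drops to a single bond. The products are acetaldehyde, `C[CH:7]=[O:1]`, and the alcohol `COC[CH:4]([OH:3])COC`, where C4 carries the former H7 and O3 carries the former H1. Barriers are told in electronic energy, at B3LYP-D3(BJ)/def2-SVP; the geometries are those optimised in the gas phase, and a solvent model enters by single-point energies on them; the zero of every barrier is the separated molecules. This step's barrier is 17.5 kcal/mol in the gas phase and 21.0 kcal/mol in a conductor-like polarizable continuum model of acetonitrile: a change of +3.5 kcal/mol. In the class as counted, 249 steps, the shifts centre on a median of +2.4 kcal/mol, with eight of ten inside +1.7 kcal/mol to +3.0 kcal/mol; this step is one of the counted; it lies above that span. Where a further step of this class comes in, add 2.4 kcal/mol to the value in the gas phase, and the result estimates that step's barrier in the conductor-like model of acetonitrile; the margin on that is 0.7 kcal/mol, the farthest that the span runs from its median; that margin is on the change of medium alone. Carried out on this step, the rule gives 17.5 kcal/mol plus 2.4 kcal/mol, that is 19.9 kcal/mol, and the calculation in the conductor-like model of acetonitrile has 21.0 kcal/mol, and that leaves 1.1 kcal/mol, outside the margin; with nothing added the gap would be 3.5 kcal/mol. This step's gas-phase barrier is better taken from ωB97M-V/def2-TZVP, which on the same geometries gives 26.9 kcal/mol.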